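`CCC/[C:4](C)=[S+:9]/[O-:8].C[C:2]#[C:5]Br`

C4-C5 and O8-C2 are the two bonds that have to be made in `CCC/[C:4](C)=[S+:9]/[O-:8].C[C:2]#[C:5]Br>>CCC[C@@:4]1(C)[S:9][O:8][C:2](C)=[C:5]1Br`, and neither of the remaining changes is a break: C4-S9 drops to a single bond and C5-C2 drops to a double bond. What do you have at the start? On the left stands a carbon, C4, carrying a methyl group and a propyl group and joined by a double bond to S9. S9 bears a formal positive charge and holds O8, which bears a formal negative charge. So the three atoms C4, S9 and O8 form a chain, and its two ends are C4 and O8. The second molecule is an alkyne: C2 carries a methyl group, C5 carries a bromine atom, and a triple bond joins them.

Which end meets which? Read it off the product: C4 is joined to C5, the carbon with the bromine, and O8 is joined to C2, the carbon with the methyl group. The two ends of the chain thus take the two ends of the triple bond, so a ring closes. How big is that ring? Count round it as drawn: C4, S9, O8, C2, C5 and back to C4, five atoms. The reacting atoms at the saddle point form a ring of five atoms.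

What becomes of the formal charges? The product as drawn carries none on S9 or O8, and S9-O8 is drawn single on both sides. S9 now has two single bonds, to C4 and to O8. C4 has four different neighbours: the methyl group, the propyl group, S9 and C5, and the product is drawn with one definite configuration there. The ring's double bond stands between C2 and C5, with the methyl group on C2 and the bromine on C5.

How high is the pass to this ring?

No structure was relaxed in a solvent: each number there rests on single points at the gas-phase geometries and is set against the gas phase; energies are electronic, at B3LYP-D3(BJ)/def2-SVP, the barrier counted from the complex of the two partners; 0.5 kcal/mol or less counts as about the same. The calculation gives this step a barrier of 21.2 kcal/mol in the gas phase. With the conductor-like model, acetonitrile raises the barrier by 1.9 kcal/mol; toluene raises it by 1.0 kcal/mol. With SMD, acetonitrile raises the barrier by 1.0 kcal/mol; toluene raises it by 0.3 kcal/mol: the second counts as about the same as in the gas phase. The two continuum models part most for acetonitrile: SMD gives a barrier 0.9 kcal/mol lower than the conductor-like model. The charges are IAO charges. The labelled atoms are C4, S9, O8, C2 and C5 as drawn: C4-C5 and O8-C2 form at them, C4-S9 drops to a single bond and C5-C2 drops to a double bond. The labelled atoms bear 0.28 e less charge, whatever its sign, at the transition state than at the reactant end of the path. Take 100 steps computed alike whose labelled atoms bear over 0.10 e less charge, signs aside, at the transition state: acetonitrile in the conductor-like model lowers the barrier in 30 of them, leaves it about the same in 35 and raises it in 35; this step is among the 35 with the higher barrier; in SMD acetonitrile raises this step's barrier.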